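Which bonds change in the step `C/[N:3]=[N+:4](\C)[N-:5]C(=O)C(F)(F)F.C/[CH:7]=[CH:2]\C>>C[N:3]1[N:4](C)[N:5](C(=O)C(F)(F)F)[C@H:2](C)[C@@H:7]1C`, what barrier does it have in two kinds of calculation, and what allowance does that give for a next step of its class?

The azimine `C/[N:3]=[N+:4](\C)[N-:5]C(=O)C(F)(F)F` is a chain of three nitrogen atoms, N3, N4 and N5. N3 carries a methyl group and is drawn with a double bond to N4. N4 carries a second methyl group and the formal positive charge, and a single bond joins it to N5. N5 carries the formal negative charge and a trifluoroacetyl group, whose carbonyl carbon is bonded to N5 and to a trifluoromethyl group. The two methyl groups of the chain stand cis across the N3-N4 double bond. In the alkene `C/[CH:7]=[CH:2]\C`, a double bond joins C7 and C2, and each of these carbons carries one hydrogen and one methyl group, the two methyl groups again cis. The step drawn here, read from left to right, is a 1,3-dipolar cycloaddition of an azimine to an alkene.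

Two bonds form, N3-C7 and N5-C2, one from each end of the nitrogen chain to one carbon of the alkene. N3-N4 drops to a single bond, and C7-C2 drops to a single bond. N4-N5 is drawn single on both sides of the arrow. New in the product `C[C@@H:2]1[C@H:7](C)[N:3](C)[N:4](C)[N:5]1C(=O)C(F)(F)F` is a five-membered ring of N3, N4, N5, C2 and C7, with single bonds throughout and the formal charges gone. C2 and C7 are now stereocentres, each bearing its hydrogen and methyl group, and N5 holds the trifluoroacetyl group.

Geometries from B3LYP-D3(BJ)/def2-SVP; on them electronic energies in the gas phase, barriers from the separated molecules. The transition state computed for this step is the endo one. -11.2 kcal/mol: by so much this step's barrier moves from B3LYP/def2-SVP, 17.0 kcal/mol, to B3LYP-D3(BJ)/def2-SVP, 5.8 kcal/mol. The class's own record, 162 steps computed alike: a median move of -10.3 kcal/mol, eight of ten from -11.6 kcal/mol to -8.5 kcal/mol: this step lies inside that span. Add the class's median to a barrier at B3LYP/def2-SVP: in eight of ten or more of these steps the sum lay within 1.8 kcal/mol of the barrier at B3LYP-D3(BJ)/def2-SVP; on a next step of the class allow for as much. This step's own sum, 6.7 kcal/mol, misses its barrier at B3LYP-D3(BJ)/def2-SVP by 0.9 kcal/mol: within the allowance; without the median added the miss is 11.2 kcal/mol; this step is itself among the 162 steps counted. With the geometries unchanged, a better level, ωB97M-V/def2-TZVP, gives this step a barrier of 13.4 kcal/mol.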